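Two bonds have to be made and none has to be broken in `Fc1ccc([N:3]=[N+:5]=[N-:8])cc1.COC(=O)C[C:2]#[C:6]C>>COC(=O)C[c:2]1[n:8][n:5][n:3](-c2ccc(F)cc2)[c:6]1C`: N3-C6 and N8-C2. The azide `Fc1ccc([N:3]=[N+:5]=[N-:8])cc1` is a chain of three nitrogen atoms. N3 bears the fluorophenyl group, N5 carries the formal positive charge and N8 the formal negative charge. The alkyne `COC(=O)C[C:2]#[C:6]C` has its triple bond between C2 and C6, with a methyl group on C6 and the methylene of the ester side chain on C2. Each end of the azide chain meets one end of the alkyne, so the product `COC(=O)C[c:2]1[n:8][n:5][n:3](-c2ccc(F)cc2)[c:6]1C` contains a five-membered ring of C2, N8, N5, N3 and C6, and its drawing shows no formal charges. The ester group and the fluorophenyl ring are drawn alike on both sides. As drawn, from left to right, this step is a 1,3-dipolar cycloaddition of an azide to an alkyne.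

The saddle point and the minima on both sides were optimised at B3LYP-D3(BJ)/def2-SVP in gas phase, and every other level named here is a single point on those structures. At the saddle point the reacting atoms form a ring of five atoms. How high is the barrier to that point, how much energy separates the two sides, and how far do these numbers differ from level to level? In what follows, energies are given in electronic energy at B3LYP-D3(BJ)/def2-SVP in the gas phase and a barrier is counted from the separated molecules, unless something else is named. The reference for each comparison is a 12.9 kcal/mol barrier at B3LYP-D3(BJ)/def2-SVP in the gas phase, in electronic energy, above the separated molecules. For the whole step, the calculation finds a -72.3 kcal/mol reaction energy at B3LYP-D3(BJ)/def2-SVP in the gas phase, in electronic energy, between the separate, relaxed molecules of the two sides.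

What happens when the basis set is exchanged and the functional is kept? That level yields an 11.3 kcal/mol barrier at B3LYP-D3(BJ)/6-31G(d)//B3LYP-D3(BJ)/def2-SVP in the gas phase, in electronic energy, above the separated molecules. Put as a shift, going from B3LYP-D3(BJ)/def2-SVP to B3LYP-D3(BJ)/6-31G(d)//B3LYP-D3(BJ)/def2-SVP, in electronic energy in the gas phase, lowers the barrier, counted from the separated molecules, by 1.6 kcal/mol. Its value for the whole step is a -74.2 kcal/mol reaction energy at B3LYP-D3(BJ)/6-31G(d)//B3LYP-D3(BJ)/def2-SVP in the gas phase, in electronic energy, between the separate, relaxed molecules of the two sides.

The next question concerns a different functional with a different basis set. On those geometries, the calculation returns a 21.8 kcal/mol barrier at M06-2X/def2-TZVP//B3LYP-D3(BJ)/def2-SVP in the gas phase, in electronic energy, above the separated molecules. As a shift, going from B3LYP-D3(BJ)/def2-SVP to M06-2X/def2-TZVP//B3LYP-D3(BJ)/def2-SVP, in electronic energy in the gas phase, raises the barrier, counted from the separated molecules, by 8.9 kcal/mol. The two sides of the step are then separated by a -69.1 kcal/mol reaction energy at M06-2X/def2-TZVP//B3LYP-D3(BJ)/def2-SVP in the gas phase, in electronic energy, between the separate, relaxed molecules of the two sides.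

One further functional remains, again with its own basis set. Here the saddle point gives an 18.3 kcal/mol barrier at ωB97X-D/6-311+G(d,p)//B3LYP-D3(BJ)/def2-SVP in the gas phase, in electronic energy, above the separated molecules. Against the reference, going from B3LYP-D3(BJ)/def2-SVP to ωB97X-D/6-311+G(d,p)//B3LYP-D3(BJ)/def2-SVP, in electronic energy in the gas phase, raises the barrier, counted from the separated molecules, by 5.4 kcal/mol. The closed ring and the two starting molecules stand apart by a -74.7 kcal/mol reaction energy at ωB97X-D/6-311+G(d,p)//B3LYP-D3(BJ)/def2-SVP in the gas phase, in electronic energy, between the separate, relaxed molecules of the two sides.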